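I start with the ring in which the bonds change, and I read it off the reaction as drawn: `Br[C:2]#[N+:5][O-:1].CC(=O)O[C:9]1=[CH:8]CCCC1>>CC(=O)O[C@@:9]12CCCC[C@@H:8]1[O:1][N:5]=[C:2]2Br`. At the saddle point the reacting atoms form a ring of five: C2, N5, O1, C8 and C9. As drawn, from left to right, this step is a 1,3-dipolar cycloaddition of a nitrile oxide to an alkene.

Now I walk round that ring. C2 carries the bromine and is triple-bonded to N5. N5 carries O1, with a positive formal charge on N5 and a negative one on O1. C9 carries the acetoxy group and is double-bonded to C8, which carries one hydrogen. Two bonds form: C2-C9 and O1-C8. C9-C8 drops to a single bond. C2-N5 is drawn double on the product side. The bromine stays on C2 and the acetoxy group stays on C9. The six-membered carbon ring of the alkene stays closed.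

The geometry comes from B3LYP-D3(BJ)/def2-SVP in gas phase: the saddle point and the minima on both sides were optimised there. Every other level is a single point on those structures. Two questions are open. What does a change of level do to this barrier? And how high does the barrier stand at each level? Energies are given in electronic energy at B3LYP-D3(BJ)/def2-SVP in the gas phase and a barrier is counted from the separated molecules, unless something else is named.

I take B3LYP/def2-SVP next. Going from B3LYP-D3(BJ)/def2-SVP to B3LYP/def2-SVP//B3LYP-D3(BJ)/def2-SVP, in electronic energy in the gas phase, raises the barrier, counted from the separated molecules, by 9.1 kcal/mol. Then I turn to M06-2X/def2-TZVP. Going from B3LYP-D3(BJ)/def2-SVP to M06-2X/def2-TZVP//B3LYP-D3(BJ)/def2-SVP, in electronic energy in the gas phase, raises the barrier, counted from the separated molecules, by 8.6 kcal/mol.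

Now the barriers, in that same order. I begin with the level of the geometry, where the calculation finds a 9.2 kcal/mol barrier in electronic energy above the separated molecules at B3LYP-D3(BJ)/def2-SVP in the gas phase. Next comes an 18.3 kcal/mol barrier in electronic energy above the separated molecules at B3LYP/def2-SVP//B3LYP-D3(BJ)/def2-SVP in the gas phase. I close the list with a 17.8 kcal/mol barrier in electronic energy above the separated molecules at M06-2X/def2-TZVP//B3LYP-D3(BJ)/def2-SVP in the gas phase.

I turn to the two ends of the step, the separated reactants and the closed product. What energy lies between them? I write down a reaction energy of -49.8 kcal/mol in electronic energy between the separate, relaxed molecules of the two sides at B3LYP-D3(BJ)/def2-SVP in the gas phase. Then comes a reaction energy of -39.9 kcal/mol in electronic energy between the separate, relaxed molecules of the two sides at B3LYP/def2-SVP//B3LYP-D3(BJ)/def2-SVP in the gas phase. I end with a reaction energy of -52.4 kcal/mol in electronic energy between the separate, relaxed molecules of the two sides at M06-2X/def2-TZVP//B3LYP-D3(BJ)/def2-SVP in the gas phase. Outside that comparison, ωB97M-V/def2-TZVP, which benchmarks usually find more accurate, gives this step a barrier of 13.8 kcal/mol and a reaction energy of -57.2 kcal/mol on the same geometries.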